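What the forecaster could see was the drawn reaction, `C[CH2:8]O[C@H:7](C)[O:5]N>>C[C@H:8]1O[C@@H:7]1C.N[OH:5]`, the list of bonds that change, and the method to be applied. What it could not see was any energy, any distance or any bond order from the calculation itself. The structures alone already say a good deal. In the reactant `C[CH2:8]O[C@H:7](C)[O:5]N` the carbon atoms C7 and C8 are both attached to the ether oxygen. C7 also carries a methyl group and the aminooxy group through O5, and C8 carries a methyl group and the hydrogen H8. In the products C7 and C8 are joined directly, so that with the ether oxygen they make up the three-membered ring of `C[C@H:8]1O[C@@H:7]1C`, and O5 has taken H8 with it in `N[OH:5]`. Two bonds form, C7-C8 and O5-H8, and two bonds break, C8-H8 and C7-O5. The reacting atoms C7, C8, H8 and O5 form a ring of four atoms at the transition state.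

From this the forecaster reasoned toward a barrier. It thought that moving a hydrogen across so small a ring should be costly, since such a ring would not allow a linear transfer. It reasoned further that closing a three-membered ring in the same step would add to the cost. The forecaster argued that the methyl groups and the ether oxygen would give some support to positive character developing at C7. It also judged the aminooxy group to be a better leaving group than an ordinary alkoxide, which it thought would take something off the cost. On geometry, the forecaster expected the carbon-oxygen bond to be clearly stretched, since it thought the leaving group would have to move away before the carbon-carbon closure could become favourable. The hydrogen was expected to lie roughly midway between carbon and oxygen. With the heavy-atom bond pictured as largely broken and the new carbon-carbon bond as only partly made, the forecaster concluded that the transition state would be central.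

The calculated saddle point can be taken bond by bond, beginning with the departing oxygen. The optimised structures show a C7-O5 distance of 1.42 Å at the reactant end of the path and a C7-O5 distance of 2.53 Å at the transition state. The forecast of 2.00 Å for C7-O5 came out 0.53 Å too short. The hydrogen comes next: the bond it leaves goes from a C8-H8 distance of 1.10 Å at the reactant end of the path to a C8-H8 distance of 1.42 Å at the transition state, and the bond it makes appears with an O5-H8 distance of 1.22 Å. On this second distance, the forecast of 1.25 Å for O5-H8 came out 0.03 Å too long, which counts as a hit. The ring-closing contact completes the set, with a C7-C8 distance of 2.03 Å against a C7-C8 distance of 1.48 Å at the product end of the path. The motion across the saddle point has a single imaginary frequency of 1716i cm-1; within it, O5-H8 makes up 50% of the stretching of the four forming and breaking bonds in the imaginary mode and C8-H8 makes up 49% of the stretching of the four forming and breaking bonds in the imaginary mode.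

Distances say where the atoms are; how far each bond has changed needs another measure, and here by bond order is meant the Wiberg bond order in the IAO basis, by charge the IAO charge, at B3LYP-D3(BJ)/def2-SVP. In these terms C7-O5 stands at 81% of its change in bond order at the transition state, while C7-C8 stands at 26% of its change in bond order. For the hydrogen, C8-H8 stands at 53% of its change in bond order and O5-H8 stands at 49% of its change in bond order. Over the whole set, the four forming and breaking bonds have made 52% of their change in bond order on average. Regarding the position of the saddle point on the path, the blind forecast that the transition state would be central holds: this is a central transition state.

The energy remains. As to convention, what follows is electronic energy at M06-2X/def2-TZVP on geometries from B3LYP-D3(BJ)/def2-SVP in the gas phase wherever nothing else is named, with each barrier counted from the minimum at the reactant end of the path. The step ends with a reaction energy of 20.0 kcal/mol in electronic energy between the minima at the two ends of the path at M06-2X/def2-TZVP//B3LYP-D3(BJ)/def2-SVP in the gas phase. The climb to the four-atom ring comes out as a barrier of 96.6 kcal/mol in electronic energy above the minimum at the reactant end of the path at M06-2X/def2-TZVP//B3LYP-D3(BJ)/def2-SVP in the gas phase. The blind forecast of 60.0 kcal/mol for the barrier in electronic energy above the minimum at the reactant end of the path at M06-2X/def2-TZVP//B3LYP-D3(BJ)/def2-SVP in the gas phase came out 36.6 kcal/mol too low.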